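At the reactant end of the path, no bond has started to change, and the molecule is a single ether. The reaction as drawn is `c1cc(/[CH:8]=[CH:3]\[O:7][CH2:9][C:4]#[CH:2])ccn1>>c1cc([C@H:8]([CH:2]=[C:4]=[CH2:9])[CH:3]=[O:7])ccn1`. As drawn, from left to right, this step is a propargyl Claisen-type [3,3]-sigmatropic rearrangement to an allene.

What does the reactant hold? Oxygen O7 joins two carbon arms. On one side stands C3, which is double-bonded to C8, and C8 is attached to a pyridine ring. That ring has six atoms, one of them nitrogen, and C8 sits on the ring carbon opposite the nitrogen. On the other side of O7 stands the methylene carbon C9, bonded to C4, and C4 is triple-bonded to the terminal carbon C2. Read in order, C8, C3, O7, C9, C4 and C2 make an open chain of six atoms. The two ends of that chain, C8 and C2, share no bond in the reactant.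

What do the reacting atoms bear? C8 carries the pyridine ring and one hydrogen. C3 carries one hydrogen, C9 two, C2 one and C4 none. O7 has only its two carbon neighbours. The pyridine ring on C8 is the one substituent on the chain other than hydrogen.

Which bonds form and which break? One bond forms: C8-C2 joins the two ends of the chain. One bond breaks: O7-C9 is lost, which parts the chain at its middle. Four further bonds change their order as drawn. C3-O7 rises to a double bond, C8-C3 drops to a single bond, C9-C4 rises to a double bond, and C4-C2 goes from a triple to a double bond. At the saddle point, the reacting atoms form a ring of six atoms.

What stands at the product end? The molecule now holds an aldehyde group and an allene. C3 and O7 make up the aldehyde group, and C2, C4 and C9 make up the allene, with C9 as its methylene end. C8 is a saturated carbon with four different groups: the pyridine ring, a hydrogen, the aldehyde group through C3 and the allene through C2. It is a stereocentre, drawn in one configuration. No bond of the pyridine ring stands among those that change.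

How far have the forming C8-C2 and the breaking O7-C9 come at the saddle point, and where does this step stand among its like?

How far a bond has come means the share that it has made of its change in Wiberg bond order between the path's two ends; energies are electronic, at B3LYP-D3(BJ)/def2-SVP, in the gas phase, counted from the minimum at the reactant end of the path. The step has a barrier of 28.1 kcal/mol and a reaction energy of -18.1 kcal/mol. The saddle point in numbers: C8-C2 2.34 Å (bond order 0.26) and O7-C9 1.91 Å (bond order 0.44).

40%: so far, on the mean, the two forming and breaking bonds have come at the saddle point; over 190 steps of the class, computed alike, the median is 38%, and the middle eight tenths run from 35% to 41%: this step lies at the upper edge of that span, within a point of its end. These steps split at their median reaction energy, -24.2 kcal/mol: the more downhill half has its saddle points at a median of 37%, the other half at 40%: in this class the bonds have come less far at the saddle points of the more downhill steps; this step is of the less downhill half. Three classes, computed alike and ordered by their median reaction energies, each with that median and, behind it, the median of how far the bonds have come at its saddle points: 239 steps of the kind a loss of carbon dioxide from a dioxazolone to an isocyanate (the Lossen type): -46.1 kcal/mol, 45%; this step's own class, 190 steps: -24.2 kcal/mol, 38%; 183 steps of the kind a 1,5-shift of an acyl group between the two oxygens of an enol ester of a 1,3-dicarbonyl compound: +0.3 kcal/mol, 50%. Within 3 points of the median of this step's class: there lie eight of ten or more of its steps, and so much a next step of the class has to allow for; less far the more downhill that next step is.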